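`O=[C:8]1[CH2:7][CH:9]=[CH:6][C@@H:3](c2c(F)c(F)c(F)c(F)c2F)[O:5]1>>O=[C:8]=[O:5].Fc1c(F)c(F)c(/[CH:3]=[CH:6]\[CH:9]=[CH2:7])c(F)c1F`

`O=[C:8]1[CH2:7][CH:9]=[CH:6][C@H:3](C2CCCC2)[O:5]1>>O=[C:8]=[O:5].C1CCC(/[CH:3]=[CH:6]\[CH:9]=[CH2:7])C1`

As drawn, from left to right, either reaction is a retro-hetero-Diels-Alder loss of carbon dioxide from a 3,6-dihydro-2-pyranone to a diene.

The pentafluorophenyl member and the cyclopentyl member differ in a single group, the one on C3: the pentafluorophenyl member carries there a benzene ring with a fluorine on each of its five free carbons, and the cyclopentyl member a saturated ring of five carbons. Everything else in the two starting molecules is the same. Each is a cyclic ester with six ring atoms, one of them an oxygen, and a carbon-carbon double bond in the ring. Going round the ring, the carbonyl carbon C8 is joined to the methylene carbon C7, then come the alkene carbons C9 and C6, then C3, which bears a hydrogen and the varied group, and the ring oxygen O5 links C3 back to C8.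

In both reactions two bonds break, C7-C8 and C3-O5, and no bond forms between atoms that were apart. The remaining ring bonds rearrange: C7-C9 rises to a double bond, C6-C3 rises to a double bond, C9-C6 drops to a single bond, and O5-C8 rises to a double bond. The varied group is attached directly to C3, an atom that loses its bond to O5, and its own atoms are no part of the bonds that change. C8 leaves with both its oxygens as carbon dioxide. The other product is a diene, C3 to C7, ending in a methylene at C7 and carrying the varied group at C3, with the C3-C6 double bond drawn cis.

Each structure is the one optimised at B3LYP-D3(BJ)/def2-SVP, whatever the level of its energy; two barriers that lie 1.0 kcal/mol or less apart count as too close to call; electronic energy and the gas phase apply to every barrier here; the zero of both barriers is the reactant at its lowest located minimum.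

The pentafluorophenyl member's barrier stands at 49.3 kcal/mol and the cyclopentyl member's at 50.7 kcal/mol at M06-2X/def2-TZVP, a gap of 1.4 kcal/mol with the pentafluorophenyl member as the lower.

At ωB97M-V/def2-TZVP, the pentafluorophenyl member has a barrier of 48.5 kcal/mol and the cyclopentyl member one of 49.7 kcal/mol; the pentafluorophenyl member's is the lower by 1.2 kcal/mol.

Between M06-2X/def2-TZVP and ωB97M-V/def2-TZVP the two barriers move by -0.8 kcal/mol (the pentafluorophenyl member) and -1.0 kcal/mol (the cyclopentyl member); the gap between the two, counted as the cyclopentyl member's barrier less the pentafluorophenyl member's, changes from +1.4 kcal/mol to +1.2 kcal/mol, by 0.2 kcal/mol.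

With 387 pairs of 306 reactions of this class counted, barriers move by 1.5 kcal/mol in the median, gaps by 0.2 kcal/mol, each taken without its sign; in eight of ten pairs the gap moves by 0.4 kcal/mol at most; of the 255 pairs whose gap is called at M06-2X/def2-TZVP, the order at ωB97M-V/def2-TZVP is the same in 243, the reverse in none and too close to call in 12; the count takes in this pair too.

For a further pair of this class, the gap at ωB97M-V/def2-TZVP is usually found within 0.4 kcal/mol of the gap at M06-2X/def2-TZVP; the barriers themselves move at least twice as far: 1.5 kcal/mol in the median against 0.2 kcal/mol; what is counted is what the change of level does to a pair's gap, not the error of either level.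

This pair's own move of the gap, 0.2 kcal/mol, lies within the 0.4 kcal/mol that covers eight cases of ten; and the order stands: the lower barrier is the pentafluorophenyl member's at M06-2X/def2-TZVP and at ωB97M-V/def2-TZVP.

How often such an estimate holds was counted on some computed cases of the class; for further cases it may hold less often.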